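The groups that matter lie at both ends of the chain in `C[C:8](/[CH:7]=[CH:3]/c1ccccn1)=[N+:1]=[N-:2]`. The diazo carbon C8 carries a methyl group and the nitrogen N1, whose neighbour N2 is the terminal atom of the diazo unit. C8 is also joined to C7, an alkene carbon bearing one hydrogen, and the far alkene carbon C3 bears a pyridine ring, attached through the ring carbon beside the ring nitrogen. The step as drawn is `C[C:8](/[CH:7]=[CH:3]/c1ccccn1)=[N+:1]=[N-:2]>>C[C:8]1=[CH:7][C@H:3](c2ccccn2)[N:2]=[N:1]1`. As drawn, from left to right, this step is a 1,5-electrocyclisation of a vinyldiazo compound to a 3H-pyrazole.

The terminal nitrogen N2 reaches C3, and C3-N2 forms. A five-membered ring closes through C8, C7, C3, N2 and N1. C3-C7 and C8-N1 drop to single bonds, and C7-C8 rises to a double bond. The methyl group stays on C8, and the pyridine ring stays on C3.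

The saddle point and the minima on both sides of it were optimised at B3LYP-D3(BJ)/def2-SVP, and the other levels here are single points on those structures. Two questions stand open for this one step. How high is the barrier to closing the ring, and how far does that number differ from level to level?

Here the level is B3LYP-D3(BJ)/def2-SVP in the gas phase, energies are told in electronic energy and a barrier is measured from the minimum at the reactant end of the path, save where something else is named. The path to the ring passes over a barrier of 23.1 kcal/mol in electronic energy above the minimum at the reactant end of the path at B3LYP-D3(BJ)/def2-SVP in the gas phase. A single point with the basis set changed yields a barrier of 22.5 kcal/mol in electronic energy above the minimum at the reactant end of the path at B3LYP-D3(BJ)/def2-TZVP//B3LYP-D3(BJ)/def2-SVP in the gas phase. A single point with the functional changed as well yields a barrier of 24.9 kcal/mol in electronic energy above the minimum at the reactant end of the path at ωB97X-D/def2-TZVP//B3LYP-D3(BJ)/def2-SVP in the gas phase.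

The two ends of the path are a separate matter. For the closed ring set against the open diazo compound, the calculation has a -1.8 kcal/mol reaction energy in electronic energy between the minima at the two ends of the path at B3LYP-D3(BJ)/def2-SVP in the gas phase. The single point with the basis set changed returns a -2.1 kcal/mol reaction energy in electronic energy between the minima at the two ends of the path at B3LYP-D3(BJ)/def2-TZVP//B3LYP-D3(BJ)/def2-SVP in the gas phase. The remaining single point returns a -8.7 kcal/mol reaction energy in electronic energy between the minima at the two ends of the path at ωB97X-D/def2-TZVP//B3LYP-D3(BJ)/def2-SVP in the gas phase.

How far, then, does each barrier stand from that of the level on which the structures were optimised? Set against B3LYP-D3(BJ)/def2-SVP, B3LYP-D3(BJ)/def2-TZVP//B3LYP-D3(BJ)/def2-SVP moves the barrier, counted from the minimum at the reactant end of the path, by 0.6 kcal/mol: the two values count as about the same; both barriers are in electronic energy in the gas phase. Set against B3LYP-D3(BJ)/def2-SVP, ωB97X-D/def2-TZVP//B3LYP-D3(BJ)/def2-SVP raises the barrier, counted from the minimum at the reactant end of the path, by 1.8 kcal/mol; both barriers are in electronic energy in the gas phase.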